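Which bonds change in each of two reactions, and what does the calculation find for each of them? Drawn with labels, `N[c:6]1[cH:3][cH:14][n:12]([CH3:11])[cH:9]1>>N[C:6]1=[CH:3][CH2:14][N+:12]([CH2-:11])=[CH:9]1` is the first reaction and `N/[N:7]=[CH:4]\C[C:2](O)=[O:13]>>N[N:7]1[O:13][C@@:2]2(O)C[C@@H:4]12` is the second reaction.

The first reaction starts from a five-membered ring of four carbons and one nitrogen. The nitrogen is N12. Going round the ring from N12, the atoms are C14, C3, C6 and C9, and C9 is bonded back to N12. N12 bears a methyl group, whose carbon is C11. C6 bears an amino group. C14, C3 and C9 each bear one hydrogen. No atom of the starting molecule carries a formal charge. The change is a shift of one hydrogen, H11, from the methyl group onto the ring. C11-H11 breaks and C14-H11 forms. C14 now bears two hydrogens and has four single bonds. The bonds of the ring shift with it: C14-C3 drops to a single bond, N12-C14 drops to a single bond, C6-C9 drops to a single bond, C9-N12 rises to a double bond, and C3-C6 rises to a double bond. In the product drawing N12 carries a formal positive charge, and C11, now a methylene end, carries a formal negative charge. The two charged atoms are neighbours. The amino group stays on C6, and the ring still has five atoms. What is new at the end is a pair of opposite formal charges, on N12 and C11, and a ring carbon, C14, with two hydrogens in place of one. Four of the seven named atoms form a ring at the transition state, and a bond that changes lies outside that ring.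

Each barrier is counted from the minimum at the reactant end of the path; all stand at ωB97M-V/def2-TZVP on geometries from B3LYP-D3(BJ)/def2-SVP in the gas phase. Temperature 298.15 K; zero-point and thermal terms from a frequency calculation at B3LYP-D3(BJ)/def2-SVP. The barrier of the first reaction, kind by kind, in kcal/mol: 95.3 (electronic energy), 91.4 (with zero-point energy), 90.9 (enthalpy), 92.2 (free energy, harmonic, 1 atm), 92.0 (free energy, low modes after Grimme, 1 M).

The second reaction starts from an open chain with no ring at all. One end of the chain is a carboxylic acid group: C2 bears a hydroxyl group and has a double bond to O13. The other end is a hydrazone: C4 has a double bond to N7, and N7 bears an amino group. One methylene carbon links C4 to C2, and C4 bears one hydrogen. Two new bonds form, C2-C4 and N7-O13. C4-N7 drops to a single bond and C2-O13 drops to a single bond. No bond breaks in this drawing. The two ends of the chain are now joined twice, by a carbon-carbon bond and through a nitrogen-oxygen bond. The product has two rings that share C2-C4: a four-membered ring of C2, C4, N7 and O13, and a three-membered ring of C2, C4 and the methylene carbon. The hydroxyl group stays on C2 and the amino group stays on N7. No atom carries a formal charge at either end of this reaction. At the transition state the reacting atoms form a ring of four atoms.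

For the second reaction, in kcal/mol: 98.7 in electronic energy, 96.0 with zero-point energy, 95.6 as an enthalpy, 97.2 as a free energy (harmonic, 1 atm), 96.8 as a free energy (low modes after Grimme, 1 M). From 1 atm to 1 M neither free-energy barrier moves: in each reaction one species becomes one saddle point. Apart from the standard state, the last step moves the first reaction's barrier by -0.2 and the second's by -0.4 kcal/mol: the low modes' treatment after Grimme.

Both drawings start from an uncharged molecule that bears an amino group, and that group stays where it is in each. Both have a ring of four atoms at the transition state. The first reaction starts with a ring and keeps it, while the second reaction starts with an open chain and ends with two rings. The first reaction ends with two formal charges in its product, and the second reaction ends with none. The hydrogens of the first reaction sit on the amino group, on the ring carbons and on the methyl group, and one of them changes its carbon. The hydrogens of the second reaction sit on the amino group, on C4, on the methylene carbon and on the hydroxyl group, and each stays on its atom. Placed side by side, one or more of the bonds that form or break in the first reaction end at a hydrogen atom, in the second reaction none does; both start from one molecule and end as one; the two are paired because their electronic barriers lie within 5.0 kcal/mol, their heavy atoms within three, they share no molecule and are not of one class. The second reaction's barrier is the higher in both: by 3.4 kcal/mol in electronic energy and by 4.8 kcal/mol in free energy (low modes after Grimme, 1 M), a gap wider by 1.4 kcal/mol. Zero-point energy changes the first reaction's barrier less the second's by -1.2, the step to enthalpy by -0.1, the step to free energy by -0.3 and the last step by +0.2 kcal/mol; a plus raises the first reaction's barrier against the second's. No other step moves the gap as far as zero-point energy does; among pairs of this kind (a hydrogen at the changing bonds in one reaction alone; both from one molecule to one) chosen as this one is, computed alike, in which one step leads at all, it is that step in 74 of every 100. Zero-point energy shifts the first reaction's barrier by -3.9 and the second reaction's by -2.7 kcal/mol; the lower of the two steps is the first reaction's.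

C11-H11 sits in the methyl group on N12, outside the five-membered ring as drawn. Counted off the drawings, the first reaction has eight bonds to hydrogen at its start and the second six. The first reaction has eight modes above 2,500 cm-1 in the reactant and seven at the saddle point; the second has six and six; in both the first count equals the number of bonds to hydrogen atoms; C11-H11, the one bond to hydrogen that breaks in the first reaction, stands beside one such mode that is missing at its saddle point; the second reaction has no bond to hydrogen that breaks and keeps every such mode. The modes above 2,500 cm-1 move the first reaction's barrier by -4.5 and the second's by +0.1 kcal/mol: the first reaction's part is the lower; all other modes together move the first's by +0.6 and the second's by -2.8 kcal/mol. In this pair, as in 79 of 100 of its kind, the lower zero-point step is that of the reaction with a hydrogen among the atoms whose bonds form or break; here every pair of the kind is counted, whichever step leads, and only the two zero-point steps are compared. The modes above 2,500 cm-1 are the stretches of the bonds to hydrogen; in the first reaction the hydrogen whose bond breaks has no such stretch at the saddle point, and that stretch's zero-point energy comes off the barrier; the modes above 2,500 cm-1 put 4.6 kcal/mol between the two zero-point steps, and all other modes together close 3.4 kcal/mol of that gap again.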